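One bond has to be made and one broken in `COC[C:8]#[N+:4][N-:7][CH:9]=[C:1](C)[CH3:5]>>COC/[CH:8]=[N:4]/[N:7]=[CH:9]\[C:1](C)=[CH2:5]`: H5-C8 forms and H5-C5 breaks. As drawn, from left to right, this step is a [1,6] shift of hydrogen from a methyl group, cis to the dipole on the far carbon of the vinyl group, to the nitrile carbon of an N-vinyl nitrile imine, giving an azine. This shift is one of two rival steps of this nitrile imine, and this calculation does not show it to beat the other, ring closure to a 4H-pyrazole. The reactant is an open chain in which C8 is triple-bonded to N4, N4 is singly bonded to N7, N7 is singly bonded to C9, and C9 is double-bonded to C1. N4 carries a formal positive charge and N7 a formal negative one. C8 bears a methoxymethyl group and no hydrogen. C9 bears one hydrogen. C1 bears two methyl groups, and C5 is the carbon of one of them. The product is an open-chain azine with no formal charges. N4-C8 is drawn as a double bond there, C9-N7 as a double bond and C1-C9 as a single bond. At C8, H5 now stands beside the methoxymethyl group. The far end of the azine is an alkene: C5-C1 is drawn as a double bond, with C5 a methylene end and C1 carrying the remaining methyl group. Every structure stays as optimised in the gas phase; a solvent model changes the energy alone; a barrier is counted from the reactant at its lowest located minimum; the barriers told here are electronic energies, all at B3LYP-D3(BJ)/def2-SVP. This step has a barrier of 26.5 kcal/mol in the gas phase and one of 25.9 kcal/mol in a conductor-like polarizable continuum model of acetonitrile; that makes a shift of -0.6 kcal/mol. Among the steps counted for the class, 99 in all, a median shift of -0.7 kcal/mol is found, and a span of -1.1 kcal/mol to -0.3 kcal/mol for eight of ten; this step belongs to those counted and lies within that span. With a further step of the class in view, take 0.7 kcal/mol off its barrier in the gas phase to estimate the one in the conductor-like model of acetonitrile, in most cases within 0.4 kcal/mol, the span's greatest distance from the median; the margin is as wide as the shift scatters in the class and says nothing of a model's accuracy; the margin of this class is larger than half of its median shift (0.4 kcal/mol against 0.7 kcal/mol): in eight of ten counted steps the barrier shifts the same way, by -1.1 kcal/mol at one end and -0.3 kcal/mol at the other, so the class gives the direction and not the size. For the step at hand, 26.5 kcal/mol less 0.7 kcal/mol gives 25.8 kcal/mol, while the conductor-like model of acetonitrile gives 25.9 kcal/mol, so that 0.1 kcal/mol lies between the two, inside the margin; without the 0.7 kcal/mol of the rule the gap is 0.6 kcal/mol.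

How often such an estimate holds was counted on some computed cases of the class; for further cases it may hold less often.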